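The groups at the reacting atoms can be read straight off the drawing: `C/[CH:3]=[CH:7]/[CH:9]=[CH:8]/C#N.N#C[C:6]#[C:1]C#N>>C[C@@H:3]1[CH:7]=[CH:9][C@H:8](C#N)[C:1](C#N)=[C:6]1C#N`.

As drawn, from left to right, this step is a Diels-Alder reaction with an alkyne as the dienophile.

The diene `C/[CH:3]=[CH:7]/[CH:9]=[CH:8]/C#N` is an open chain with four reacting carbons, C3, C7, C9 and C8, running along it. C3 and C7 are joined by a double bond, C7 and C9 by a single bond, and C9 and C8 by a double bond. The two ends of this chain carry different groups: C3 bears a methyl group and one hydrogen, and C8 bears a cyano group and one hydrogen. The inner carbons C7 and C9 each bear one hydrogen. The alkyne `N#C[C:6]#[C:1]C#N` has two reacting carbons, C6 and C1, joined by a triple bond, and each of them bears a cyano group. The two ends of this partner therefore carry the same group. The methyl group and the three cyano groups keep their own bonds as drawn.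

Two bonds form: C3-C6 and C8-C1. C7-C9 rises to a double bond. C3-C7 drops to a single bond, and C9-C8 drops to a single bond. C6-C1 is a triple bond in the alkyne and a double bond in the product.

What is new in the product `C[C@@H:3]1[CH:7]=[CH:9][C@H:8](C#N)[C:1](C#N)=[C:6]1C#N` is a six-membered carbon ring. C3 now bears its methyl group, one hydrogen and the new bond to C6. C8 bears its cyano group, one hydrogen and the new bond to C1. C3 and C8 are drawn as stereocentres, and the neighbouring ring carbons C1 and C6 each bear a cyano group.

The geometries come from B3LYP-D3(BJ)/def2-SVP; the barriers, electronic energies in the gas phase, count from the separated molecules.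

The barrier of this step: 15.1 kcal/mol at B3LYP-D3(BJ)/def2-SVP; 17.4 kcal/mol at B3LYP-D3(BJ)/def2-TZVP; the move, +2.3 kcal/mol.

Among the 78 steps of its class computed alike the median move is +2.5 kcal/mol; between +1.6 kcal/mol and +3.1 kcal/mol lie eight of ten: this step lies inside that span.

Add the class's median to a barrier at B3LYP-D3(BJ)/def2-SVP: in eight of ten or more of these steps the sum lay within 0.9 kcal/mol of the barrier at B3LYP-D3(BJ)/def2-TZVP; on a next step of the class allow for as much.

For this step too the sum came within the allowance: 17.6 kcal/mol, 0.2 kcal/mol from its barrier at B3LYP-D3(BJ)/def2-TZVP; with nothing added the two barriers lie 2.3 kcal/mol apart; this step is one of the 78 steps counted.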